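The bonds to make and break can be read off `CC(C)C[CH2:4][S:6][S@:7](C)=[O:8]>>CC(C)C[CH:4]=[S:6].C[S:7][OH:8]`: H4-O8 forms, while H4-C4 and S6-S7 break. As drawn, from left to right, this step is a syn elimination of a thiosulfinate over five centres, giving a thiocarbonyl compound and a sulfenic acid. The left side is one molecule, the thiosulfinate `CC(C)C[CH2:4][S:6][S@:7](C)=[O:8]`. Its carbon C4 bears H4, another hydrogen, an isobutyl group and S6. S6 links C4 to S7, and S7 carries a methyl group and O8, with a double bond drawn to O8 and a stereocentre marked at S7. The right side is two molecules. The thiocarbonyl compound `CC(C)C[CH:4]=[S:6]` has the isobutyl group and one hydrogen on C4. C4-S6 rises to a double bond. The sulfenic acid `C[S:7][OH:8]` has a methyl group and O8 on S7, and H4 is the one hydrogen on O8. S7-O8 drops to a single bond. The comparison is of electronic energies in the gas phase; only the level of the energy changes: the geometries are those of B3LYP-D3(BJ)/def2-SVP; each reaction energy is taken between the separate, relaxed molecules of the two sides. The reaction energy of this step is 9.0 kcal/mol at B3LYP/def2-SVP, 17.2 kcal/mol at B3LYP-D3(BJ)/def2-SVP, a shift of +8.2 kcal/mol. For this class (83 counted steps), the median shift is +7.3 kcal/mol, with eight of ten between +6.1 kcal/mol and +8.6 kcal/mol; among those counted, this step lies inside that span. Given a further step of the class, its reaction energy at B3LYP/def2-SVP plus 7.3 kcal/mol stands for the one at B3LYP-D3(BJ)/def2-SVP; the margin is 1.3 kcal/mol, as far as that span reaches from the median; the margin is on the shift between the two levels alone, not on how accurate either level is. Worked on this step, 9.0 kcal/mol plus 7.3 kcal/mol makes 16.3 kcal/mol, against 17.2 kcal/mol at B3LYP-D3(BJ)/def2-SVP; 0.9 kcal/mol apart, inside the margin.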